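Here is the drawing to start from: `C1C[N+:8]([O-:2])=[CH:7]C1.FC(F)(F)[N:3]=[CH2:9]>>FC(F)(F)[N:3]1[O:2][N:8]2CCC[C@H:7]2[CH2:9]1`. The left-hand molecule is a ring of five atoms. On its nitrogen N8 sits the oxygen O2, with a formal negative charge on O2 and a formal positive charge on N8. N8 is double-bonded to C7, and C7 holds one hydrogen and a ring methylene. The other partner, `[CH2:9]=[N:3]C(F)(F)F`, has the trifluoromethyl group on N3, and N3 is double-bonded to a methylene end, C9. Reading across the arrow, two bonds form: C7-C9 and O2-N3. C7-N8 drops to a single bond, and so does C9-N3. The new ring holds O2, N3, C9, C7 and N8, and it shares C7-N8 with the old ring.

The step drawn here, read from left to right, is a 1,3-dipolar cycloaddition of a nitrone to an imine. This way round is computed here as a rival to the other one; whether partners of these two kinds take it in an experiment is not said here.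

The saddle point in question has the exo shape. How high is the climb to it? How far does that number move when the kind of energy changes? And where does the step end?

A barrier needs a convention: energies are given in electronic energy at ωB97M-V/def2-TZVP//B3LYP-D3(BJ)/def2-SVP in the gas phase, unless something else is named, and a barrier is counted from the separated molecules. The bare electronic energy comes first, and here the step has a 14.7 kcal/mol barrier in electronic energy above the separated molecules at ωB97M-V/def2-TZVP//B3LYP-D3(BJ)/def2-SVP in the gas phase.

Zero-point energy is the vibrational energy that a molecule keeps even in its lowest state. With that term in, the step carries a 16.3 kcal/mol barrier in electronic energy with zero-point energy above the separated molecules at ωB97M-V/def2-TZVP//B3LYP-D3(BJ)/def2-SVP in the gas phase. Going from electronic energy to electronic energy with zero-point energy at B3LYP-D3(BJ)/def2-SVP in the gas phase raises the barrier, counted from the separated molecules, by 1.6 kcal/mol.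

Enthalpy comes next, with a 15.7 kcal/mol barrier in enthalpy above the separated molecules at ωB97M-V/def2-TZVP//B3LYP-D3(BJ)/def2-SVP in the gas phase. Going from electronic energy to enthalpy at B3LYP-D3(BJ)/def2-SVP in the gas phase moves the barrier, counted from the separated molecules, by 1.0 kcal/mol, which counts as about the same.

The step then shows a 29.3 kcal/mol barrier in free energy (harmonic, 1 atm) above the separated molecules at ωB97M-V/def2-TZVP//B3LYP-D3(BJ)/def2-SVP in the gas phase. Going from electronic energy to free energy (harmonic, 1 atm) at B3LYP-D3(BJ)/def2-SVP in the gas phase raises the barrier, counted from the separated molecules, by 14.6 kcal/mol. Another treatment of the low modes gives a 29.8 kcal/mol barrier in free energy (low modes after Grimme, 1 atm) above the separated molecules at ωB97M-V/def2-TZVP//B3LYP-D3(BJ)/def2-SVP in the gas phase.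

Every one of these numbers belongs to the same saddle point, and the standard state is still open to choice. A change of standard state brings a 27.4 kcal/mol barrier in free energy (harmonic, 1 M) above the separated molecules at ωB97M-V/def2-TZVP//B3LYP-D3(BJ)/def2-SVP in the gas phase. With both the low modes and the standard state changed, the step has a 27.9 kcal/mol barrier in free energy (low modes after Grimme, 1 M) above the separated molecules at ωB97M-V/def2-TZVP//B3LYP-D3(BJ)/def2-SVP in the gas phase.

That leaves the far end of the path, the fused product. The path has a reaction energy in electronic energy between the minima at the two ends of the path at B3LYP-D3(BJ)/def2-SVP in the gas phase that comes to 16.7 kcal/mol. The calculation finds a reaction energy in electronic energy between the minima at the two ends of the path at ωB97M-V/def2-TZVP//B3LYP-D3(BJ)/def2-SVP in the gas phase that comes to 10.6 kcal/mol.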